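The reactant `C[C:7](=O)[O:2]/[C:4](C)=[CH:8]\[C:5](=[O:9])c1cccnc1` has a carbon-carbon double bond between C4 and C8. C4 bears a methyl group and the acetate oxygen O2, whose acyl carbon is C7. C8 bears one hydrogen and is bonded to C5, which holds the ketone oxygen O9 and a pyridine ring.

What has to change? The whole reaction is `C[C:7](=O)[O:2]/[C:4](C)=[CH:8]\[C:5](c1cccnc1)=[O:9]>>C[C:7](=O)[O:9]/[C:5](c1cccnc1)=[CH:8]\[C:4](C)=[O:2]`, and the acetyl group passes from O2 to O9. O9-C7 forms and O2-C7 breaks. C5-C8 rises to a double bond and C4-O2 rises to a double bond. O9-C5 drops to a single bond and C8-C4 drops to a single bond. The product `C[C:4](=[O:2])/[CH:8]=[C:5](\[O:9][C:7](C)=O)c1cccnc1` has its acetate on C5, beside the pyridine ring, and C4 is now a ketone carbon with its methyl group.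

The saddle point and the minima on both sides were optimised at B3LYP-D3(BJ)/def2-SVP in the gas phase. Every other level here is a single point on those geometries. How high is the barrier at each level, how large is the reaction energy, and how far does each number stand from that of the geometry's own level?

The barrier comes first. Unless something else is named, an energy here is an electronic energy at B3LYP-D3(BJ)/def2-SVP in the gas phase, and a barrier is counted from the reactant at its lowest located minimum. The acetyl transfer faces a 12.1 kcal/mol barrier in electronic energy above the reactant at its lowest located minimum at B3LYP-D3(BJ)/def2-SVP in the gas phase.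

What do the single points give for this saddle point? One returns an 11.7 kcal/mol barrier in electronic energy above the reactant at its lowest located minimum at B3LYP/6-31G(d)//B3LYP-D3(BJ)/def2-SVP in the gas phase. Another returns a 12.2 kcal/mol barrier in electronic energy above the reactant at its lowest located minimum at B3LYP/def2-SVP//B3LYP-D3(BJ)/def2-SVP in the gas phase. Two further single points use other functionals and a third basis set. The calculation gives a 13.9 kcal/mol barrier in electronic energy above the reactant at its lowest located minimum at ωB97M-V/def2-TZVP//B3LYP-D3(BJ)/def2-SVP in the gas phase. The last of them yields a 14.6 kcal/mol barrier in electronic energy above the reactant at its lowest located minimum at ωB97X-D/def2-TZVP//B3LYP-D3(BJ)/def2-SVP in the gas phase.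

And the two sides of the step? The starting level assigns it a reaction energy of 0.5 kcal/mol in electronic energy between the separate, relaxed molecules of the two sides at B3LYP-D3(BJ)/def2-SVP in the gas phase. The first two single points return a reaction energy of 0.7 kcal/mol in electronic energy between the separate, relaxed molecules of the two sides at B3LYP/6-31G(d)//B3LYP-D3(BJ)/def2-SVP in the gas phase and a reaction energy of 0.9 kcal/mol in electronic energy between the separate, relaxed molecules of the two sides at B3LYP/def2-SVP//B3LYP-D3(BJ)/def2-SVP in the gas phase. The remaining two return a reaction energy of 0.5 kcal/mol in electronic energy between the separate, relaxed molecules of the two sides at ωB97M-V/def2-TZVP//B3LYP-D3(BJ)/def2-SVP in the gas phase and a reaction energy of 0.5 kcal/mol in electronic energy between the separate, relaxed molecules of the two sides at ωB97X-D/def2-TZVP//B3LYP-D3(BJ)/def2-SVP in the gas phase.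

How far does each barrier stand from the one at the geometry's own level? For the first single point, going from B3LYP-D3(BJ)/def2-SVP to B3LYP/6-31G(d)//B3LYP-D3(BJ)/def2-SVP, in electronic energy in the gas phase, moves the barrier, counted from the reactant at its lowest located minimum, by 0.4 kcal/mol, which counts as about the same. As for the dispersion term, at B3LYP-D3(BJ)/def2-SVP, in electronic energy, the D3(BJ) dispersion term moves the barrier, counted from the reactant at its lowest located minimum, by 0.1 kcal/mol, which counts as about the same. Then come the two remaining levels. Here, going from B3LYP-D3(BJ)/def2-SVP to ωB97M-V/def2-TZVP//B3LYP-D3(BJ)/def2-SVP, in electronic energy in the gas phase, raises the barrier, counted from the reactant at its lowest located minimum, by 1.8 kcal/mol. Finally, going from B3LYP-D3(BJ)/def2-SVP to ωB97X-D/def2-TZVP//B3LYP-D3(BJ)/def2-SVP, in electronic energy in the gas phase, raises the barrier, counted from the reactant at its lowest located minimum, by 2.5 kcal/mol.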